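I start with the drawing. The reactant is `CC1=CN=C(C)CC1=O`, with labels `C[C:7]1=[N:3][CH:6]=[C:5](C)C(=O)C1`. It is one ring of six atoms. C7 bears a methyl group and is double-bonded to N3. On its other side C7 is joined to a methylene group, and that methylene leads to the ketone carbon. C5 bears the second methyl group, is double-bonded to C6, and is joined to the same ketone carbon. C6 carries one hydrogen and links C5 to N3. I note that four atoms in a row, C7, N3, C6 and C5, hold two double bonds.

Now the product, `C[C:7]12CC(=O)[C:5]1(C)[CH:6]=[N:3]2`. C7-C5 forms, a new bond across the ring. That cuts the six-membered ring into two four-membered rings that share this bond. One ring holds the methylene and the ketone. The other holds C6 and N3. In it C7-N3 drops to a single bond, C5-C6 drops to a single bond, and C6-N3 rises to a double bond. The reacting atoms make a ring of four atoms at the transition state.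

What would one expect from this alone? The forecaster reasoned that the four atoms close in a single pericyclic event. It reasoned that such a closure should cross one saddle point, so the path should run in one stage. The forecaster judged the two small fused rings to be costly and the step to be heavily uphill. It reasoned that the transition state should therefore resemble the product and come late. The forecaster thought that the cost of the new skeleton and the loss of conjugation should make the barrier very high.

Now I walk the path. I need conventions. On energies: unless something else is named, an energy here is an electronic energy at B3LYP-D3(BJ)/def2-SVP in the gas phase, and a barrier is counted from the minimum at the reactant end of the path. On bonding: by bond order is meant the Wiberg bond order in the IAO basis, by charge the IAO charge.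

I watch the gap between the two methyl-bearing carbons. Near the start, at 2% of the stretch of the path in which the bonds change the electronic energy at B3LYP-D3(BJ)/def2-SVP in the gas phase is 51.3 kcal/mol above the minimum at the reactant end of the path, with C7-C5 at 2.32 Å (bond order 0.15).

Where is the top? The calculation gives the transition state lies at 32% of the stretch of the path in which the bonds change. The climb to it is a barrier in electronic energy above the minimum at the reactant end of the path at B3LYP-D3(BJ)/def2-SVP in the gas phase that comes to 56.7 kcal/mol. Beside it the calculation gives a barrier in electronic energy above the minimum at the reactant end of the path at ωB97M-V/def2-TZVP//B3LYP-D3(BJ)/def2-SVP in the gas phase that comes to 54.2 kcal/mol. On the height: the blind forecast of 60.0 kcal/mol for the barrier in electronic energy above the minimum at the reactant end of the path at B3LYP-D3(BJ)/def2-SVP in the gas phase was 3.3 kcal/mol too high.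

How far along is the new bond by then? The calculation gives that C7-C5 reaches half of its change at 33% of the stretch of the path in which the bonds change. On the position of the saddle point: the blind forecast that the transition state would be late does not hold: judged by how far the bond changes have come, the transition state is central.

I move on past the top and look at the same two carbons again. There, at 48% of the stretch of the path in which the bonds change the electronic energy at B3LYP-D3(BJ)/def2-SVP in the gas phase is 54.9 kcal/mol above the minimum at the reactant end of the path, with C7-C5 at 1.90 Å (bond order 0.66).

One question is left, the number of stages on the way across. On the shape of the path: the blind forecast that the path would run in one stage holds: the path has a single stage.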